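`Fc1c(F)c(F)c([C:3]([CH:7]=[C:1]=[O:5])=[O:8])c(F)c1F.FC(F)(F)[CH:2]=[O:4]>>Fc1c(F)c(F)c([C:3]2=[CH:7][C:1](=[O:5])[O:4][C@H:2](C(F)(F)F)[O:8]2)c(F)c1F`

`Br[C:3]([CH:7]=[C:1]=[O:5])=[O:8].FC(F)(F)[CH:2]=[O:4]>>FC(F)(F)[C@H:2]1[O:8][C:3](Br)=[CH:7][C:1](=[O:5])[O:4]1`

Taken from left to right as drawn, the one reaction is a [4+2] cycloaddition of an alpha-oxoketene with a carbonyl compound to a 1,3-dioxin-4-one and so is the other.

Same in both members: the left-hand side holds two separate molecules, an alpha-oxoketene and the carbonyl compound with a trifluoromethyl group on its carbonyl carbon, C2. In the alpha-oxoketene the atoms run O5, C1, C7, C3, with O8 as the carbonyl oxygen on C3. Drawn double there: O5-C1, C7-C1 and O8-C3. C2-O4 is drawn double in the carbonyl compound. The right-hand side of each reaction is a single molecule with a six-membered ring. Going round that ring, note to self: C3, C7, C1, O4, C2, O8, back to C3, with O5 outside the ring on C1.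

Two bonds form, and they are the same two in both reactions: O8-C2 and C1-O4. C2-O4 drops to a single bond, as do O8-C3 and C7-C1, and C3-C7 rises to a double bond. So what is gone is the double-bond character of those three, while each of their atom pairs stays connected.

The one changed group sits on C3: a pentafluorophenyl ring, attached through one of its carbons, in the pentafluorophenyl member, and a bromine atom in the bromo member. On the left-hand side it stands on C3, an atom whose bonds change, and O8, which takes the new bond to C2, is next to that atom. On the right-hand side it stands on the same C3, now a ring atom, outside the ring. The other new bond, C1-O4, lies further off, with C7 between C3 and C1.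

One definition serves both members: right-hand side less left-hand side, taken between the separate, relaxed molecules of the two sides; lower means more negative or less positive, and a lower member is named only where the two differ by more than 1.0 kcal/mol; the four reaction energies are electronic energies, computed for the gas phase; the structures of reactants and products were optimised once, at B3LYP-D3(BJ)/def2-SVP, and both levels use them.

At M06-2X/def2-TZVP the pentafluorophenyl member shows a reaction energy of -34.7 kcal/mol, the bromo member one of -24.7 kcal/mol; the pentafluorophenyl member's reaction energy is the lower of the two, by 10.0 kcal/mol.

At ωB97M-V/def2-TZVP, -32.4 kcal/mol is computed as the reaction energy of the pentafluorophenyl member, -22.5 kcal/mol as that of the bromo member: a difference of 9.9 kcal/mol, and the pentafluorophenyl member lies lower.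

Run the bromo member's reaction forwards and the pentafluorophenyl member's backwards, on paper: the energy of that exchange is the bromo member's reaction energy less the pentafluorophenyl member's.

The step from M06-2X/def2-TZVP to ωB97M-V/def2-TZVP changes the reaction energy of the pentafluorophenyl member by +2.3 kcal/mol and that of the bromo member by +2.2 kcal/mol; that takes the difference from +10.0 kcal/mol to +9.9 kcal/mol: a change of 0.1 kcal/mol.

From 468 reactions of this class 824 pairs were formed and counted: by size, reaction energies shift by 1.9 kcal/mol in the median and differences change by 0.3 kcal/mol; eight in ten differences change by no more than 0.5 kcal/mol; 567 pairs can be ranked at M06-2X/def2-TZVP, and at ωB97M-V/def2-TZVP the ranking is unchanged in 527, reversed in none and lost, as too close, in 40; this pair is part of that count.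

In the case of one more pair from this class, take the difference as it stands at M06-2X/def2-TZVP and use that value at ωB97M-V/def2-TZVP: eight pairs out of ten stay within 0.5 kcal/mol; of the 567 ranked pairs the ranking survives in 527; for a single reaction energy the median shift is 1.9 kcal/mol, two times the difference's 0.3 kcal/mol or more; the 0.5 kcal/mol reflects how the differences scatter, not how accurate either level is.

Held against that rule, this pair's difference changes by 0.1 kcal/mol, within the rule's 0.5 kcal/mol; and the pentafluorophenyl member keeps the lower reaction energy from M06-2X/def2-TZVP to ωB97M-V/def2-TZVP.

How often such an estimate holds was counted on some computed cases of the class; for further cases it may hold less often.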